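Let us write it on the board: `c1ccc([C@H]([CH:5]O)Nc2ccc(cc2)S(=O)(N)=O)cc1.[CH:8](C#N)=[CH2:3]>>c1cccc([C@@H](Nc2ccc(cc2)S(=O)(=O)N)[C@H:5](O)[CH2:3][CH:8]C#N)c1`. We begin with what sits on the reacting atoms. C5 carries a hydroxyl group, one hydrogen and the unpaired electron. Its neighbouring carbon bears a phenyl ring and an amine nitrogen, and that nitrogen sits on a benzene ring with a sulfonamide group para to it. In the acrylonitrile, C3 is the methylene end, and C8 carries the cyano group and one hydrogen. One new bond has to form, C5-C3, and nothing breaks as drawn. C3-C8 becomes single, and in the product the unpaired electron sits on C8.

What happens here is an attack of a carbon radical on an alkene with an acceptor group.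

So we have questions for the transition state. How far apart are C5 and C3 there? How much has C3-C8 stretched? The calculation returns C5-C3 at 2.31 Å at the saddle point, and beside it a C3-C8 distance of 1.36 Å at the saddle point. To compare C3-C8 across the step, we set down a C3-C8 distance of 1.33 Å at the start of the path and a C3-C8 distance of 1.49 Å at the path's end. The new bond itself shows C5-C3 of length 1.54 Å at the end of the path.

Now we turn to the energies, and we fix our terms: counting starts at the partners' complex, in gas-phase electronic energy. Geometries and energies were taken from OrbMol v2, a neural network potential. How high is this step? We find a barrier of 4.9 kcal/mol. And where does it finish? The computation returns a reaction energy of -25.9 kcal/mol, from start to end of the path. Only one starting conformer and arrangement of the partners was followed. The potential approximates ωB97M-V with def2-TZVPD.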